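The forecaster thought of the two groups on the quaternary ring carbon as the place to look for the height of the barrier. For my own later use, here is the step as drawn: `C[C:6]1=[CH:2][C:8](=O)[C@:1]1(C)c1ccoc1>>C/[C:6]([CH:2]=[C:8]=O)=[C:1](/C)c1ccoc1`. Reading it off the labels, the four-membered ring runs C1, C6, C2, C8 and back to C1. C8 is the carbonyl carbon. C1 is the quaternary carbon, with a methyl group and a furyl group on it. C6 carries the second methyl group, and C2 carries one hydrogen. The step drawn here, read from left to right, is an electrocyclic ring opening of a cyclobutenone to a vinylketene. On the right-hand side the ring is gone. C8-C1 breaks. C8-C2 rises to a double bond, and the oxygen on C8 completes the ketene unit. C6-C1 rises to a double bond. C2-C6 drops to a single bond. No bond of the furan ring changes in the drawing.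

Now back to the forecaster. The forecaster assumed that the unsubstituted parent ring would open only with heating. It reasoned that a quaternary C1 bearing an aryl group should stabilise the radical-like and allylic character developing there at the transition state. The forecaster reasoned that opening the four-membered ring should help drive the reaction. The aryl and methyl groups on C1 should trim the parent barrier, and the forecaster inferred its figure for this step from that. It pictured a saddle point with the breaking bond considerably stretched and the new pi bonds only partly formed. The forecaster expected the overall reaction to be close to thermoneutral, with the gain from opening the ring balanced against the loss of what it mistook for cyclic conjugation, though the saturated C1 leaves this ring with only enone conjugation. It concluded that the transition state should sit about midway along the path.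

Now for the calculation, and the ground rules for its energies. Unless something else is named, an energy here is an electronic energy at ωB97X-D/def2-SVP on geometries from B3LYP-D3(BJ)/def2-SVP in the gas phase, and a barrier is counted from the minimum at the reactant end of the path. The saddle point carries a single imaginary frequency of 454i cm-1, and the path has a single stage. How high is the climb, then? The step costs a 31.5 kcal/mol barrier in electronic energy above the minimum at the reactant end of the path at ωB97X-D/def2-SVP//B3LYP-D3(BJ)/def2-SVP in the gas phase. The blind forecast of 25.0 kcal/mol for the barrier in electronic energy above the minimum at the reactant end of the path at ωB97X-D/def2-SVP//B3LYP-D3(BJ)/def2-SVP in the gas phase was 6.5 kcal/mol too low. For the whole step the calculation has a reaction energy in electronic energy between the minima at the two ends of the path at ωB97X-D/def2-SVP//B3LYP-D3(BJ)/def2-SVP in the gas phase that comes to 5.9 kcal/mol.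

Next comes the length of the ring bond. The optimised structures have C8-C1 at 1.59 Å at the reactant end of the path and C8-C1 at 2.14 Å at the transition state. The forecast of 2.05 Å for C8-C1 was 0.09 Å too short, which counts as a hit.

A note on definitions for the electronic side of the step: the charges are IAO charges and the bond orders are of Wiberg's kind, in the IAO basis, at B3LYP-D3(BJ)/def2-SVP. What of the two carbons at the ends of the breaking bond? For C8 the calculation has a charge of 0.37 e on C8 at the reactant end of the path and a charge of 0.39 e on C8 at the transition state. C1 shows a charge of -0.02 e on C1 at the reactant end of the path and a charge of -0.07 e on C1 at the transition state.

And how far have the bonds come at the saddle point? The ring bond shows a C8-C1 bond order of 0.37. C8-C1 stands at 61% of its change in bond order. Around the rest of the chain the structure has a C8-C2 bond order of 1.35, a C6-C1 bond order of 1.24 and a C2-C6 bond order of 1.40. The blind forecast that the transition state would be central does not hold: the transition state is late.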